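The forecaster could see the drawn structures, the bonds that change and the level of theory; it could see no number from the calculation. The starting material is `C=[N:9]C(=C)[N:7]=[C:2](C)C`, an open chain in which a central carbon carries a methylene group and two imine nitrogens. One of these is N9, doubly bonded to a terminal methylene carbon. The other is N7, doubly bonded to C2, and C2 bears two methyl groups. In the step C2-N9 forms, so a ring of four atoms closes. The product is `C=[N+:9]1C([CH2-])=[N:7][C:2]1(C)C`, drawn with a positive charge on N9 and a negative charge on the methylene carbon outside the ring.

The forecaster reasoned that the lone pair on N9 attacks C2 while electrons shift toward N7. It expected a product high in energy, a small ring that also carries separated charges. The forecaster thought that the two methyl groups get in the way of N9 and that they make C2 a poor partner for attack. It reasoned that closing so small a ring forces an unfavourable angle of approach. The forecaster argued that the developing charges find scarcely any stabilisation. The forecaster concluded that the barrier should be high. It expected a transition state that looks like the closed ring, with the new bond already fairly short but still longer than the finished single bond.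

Now to what the calculation gives, geometry before energy. As for the course of the ring closure, the path runs in one stage. The saddle point shows C2-N9 measuring 1.80 Å at the transition state, and the closed ring has C2-N9 measuring 1.54 Å at the product end of the path. For the electron count, bond orders are Wiberg bond orders in the IAO basis and charges are IAO charges, at B3LYP-D3(BJ)/def2-SVP. The calculation gives a C2-N9 bond order of 0.57 at the transition state and a C2-N7 bond order of 1.20. On the progress of the new bond, C2-N9 has made 67% of its change in bond order. The charges start with C2 with a charge of 0.22 e at the reactant end of the path and N9 with a charge of -0.25 e. At the saddle point the calculation finds C2 with a charge of 0.32 e at the transition state and N9 with a charge of -0.09 e.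

For the energies, the level is ωB97M-V/def2-TZVP//B3LYP-D3(BJ)/def2-SVP in the gas phase and the energies are given in electronic energy, unless something else is named; a barrier is counted from the minimum at the reactant end of the path. The calculation gives a 48.2 kcal/mol barrier in electronic energy above the minimum at the reactant end of the path at ωB97M-V/def2-TZVP//B3LYP-D3(BJ)/def2-SVP in the gas phase. The ring closure comes with a reaction energy of 43.5 kcal/mol in electronic energy between the minima at the two ends of the path at ωB97M-V/def2-TZVP//B3LYP-D3(BJ)/def2-SVP in the gas phase.

On the height of the climb: the blind forecast of 42.0 kcal/mol for the barrier in electronic energy above the minimum at the reactant end of the path at ωB97M-V/def2-TZVP//B3LYP-D3(BJ)/def2-SVP in the gas phase came out 6.2 kcal/mol too low. On the place of the saddle point along the path: the blind forecast that the transition state would be late holds: this is a late transition state. On the length of the new bond: the blind forecast of 1.90 Å for C2-N9 at the transition state came out 0.10 Å too long, which counts as a hit.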